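`CC(=O)[N-:4][N+:8](C)=[CH2:5].C[CH:2]=[CH2:6]>>CC(=O)[N:4]1[N:8](C)[CH2:5][C@@H:2](C)[CH2:6]1`

`CC(=O)[N-:4][N+:8](C)=[CH2:5].N#C[CH:2]=[CH2:6]>>CC(=O)[N:4]1[N:8](C)[CH2:5][C@@H:2](C#N)[CH2:6]1`

Read from left to right, both reactions drawn here are of one class: each is a 1,3-dipolar cycloaddition of an azomethine imine to an alkene.

Same in both: the azomethine imine partner and how it is wired. N4 carries the acetyl group and the formal negative charge; N8 carries a methyl group and the formal positive charge, and it is double-bonded to the methylene carbon C5. The stretch that reacts is N4, N8, C5. On the alkene side, C2 and C6 share the double bond, and C6 is a bare methylene end. Two bonds form in both members: C5-C2 and N4-C6. C5-N8 drops to a single bond, C2-C6 drops to a single bond, and no bond breaks as drawn. The formal charges on N4 and N8 are gone in the products.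

The one change is the group on C2. The methyl member has a methyl group there, and its alkene is propene; the cyano member has a cyano group there, and its alkene is acrylonitrile. In both, the group sits directly on a reacting atom, the alkene carbon that takes the new bond to C5. Each product is a ring of five atoms with two neighbouring nitrogens in it, one bearing the acetyl group and the other a methyl group. C2 is a ring carbon there and still bears the varied group.

The numbers compared are barriers at B3LYP-D3(BJ)/def2-SVP in the gas phase; both kinds of energy rest on the geometries computed at B3LYP-D3(BJ)/def2-SVP, and the harmonic frequencies are computed there too; either member's barrier starts from the separated molecules; which barrier is the lower is said only for gaps over 1.0 kcal/mol; for the free energies every molecule counts as an ideal gas at 1 atm and 298.15 K; two freely moving molecules have become one body at the saddle point, which trades translation and rotation for vibration, and the free energy counts this trade where the electronic energy does not. Each member's transition state is the exo one; the endo paths are not compared here. In electronic energy the calculation gives 7.8 kcal/mol for the methyl member and 2.1 kcal/mol for the cyano member, a gap of 5.7 kcal/mol with the cyano member as the lower. In free energy one finds a barrier of 22.1 kcal/mol for the methyl member and of 16.6 kcal/mol for the cyano member, a gap of 5.5 kcal/mol with the cyano member as the lower. Between electronic energy and free energy the two barriers move by +14.3 kcal/mol (the methyl member) and +14.5 kcal/mol (the cyano member); taken as the cyano member's barrier less the methyl member's, the gap is -5.7 kcal/mol in electronic energy and -5.5 kcal/mol in free energy, a move of 0.2 kcal/mol. For the 94 pairs counted in this class, which 113 reactions make up, the sizes of the moves have these medians: 15.2 kcal/mol for a barrier, 0.5 kcal/mol for a gap; for eight of ten gaps the move is 1.0 kcal/mol or less; of the 63 pairs whose gap is called in electronic energy, the order in free energy is the same in 57, the reverse in none and too close to call in 6; this pair is one of those counted. Turning to a further pair of the class, the gap in free energy is usually found within 1.0 kcal/mol of the gap in electronic energy; a barrier by itself moves by 15.2 kcal/mol in the median, at least twice as far as a gap (0.5 kcal/mol); these numbers are on the change of the kind of energy alone, not on how true the harmonic treatment is. For this pair the gap's move is 0.2 kcal/mol: within the 1.0 kcal/mol that covers eight cases of ten; the cyano member has the lower barrier in electronic energy and in free energy alike: the order holds.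

How often such an estimate holds was counted on some computed cases of the class; for further cases it may hold less often.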